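What has to be made in `Fc1ccc([N:8]=[N+:2]=[N-:9])cc1.COC(=O)C[C:1]#[CH:5]>>COC(=O)C[c:1]1[n:8](-c2ccc(F)cc2)[n:2][n:9][cH:5]1` is two bonds, N8-C1 and N9-C5, and no bond is drawn as broken outright. N8 carries the fluorinated benzene ring and C1 the side chain with the ester group; N9 is the end nitrogen of the azide and C5 is the alkyne carbon with hydrogen on it. In the product, C1-C5 and N2-N9 are both ring bonds. That ring is drawn with five members.

The step drawn here, read from left to right, is a 1,3-dipolar cycloaddition of an azide to an alkyne.

What must be known before any barrier can be trusted as a number? First of all, where the structures came from. The saddle point and the minima on both sides were optimised at B3LYP-D3(BJ)/def2-SVP, and every other level here is a single point on those geometries. The setting, unless another is named: electronic energy, B3LYP-D3(BJ)/def2-SVP, the gas phase, with a barrier measured from the separated molecules.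

Two questions stay open. How high is the barrier at each level, and how far does each value lie from the one at the geometry's own level?

The differences come first, one level after another. For the first of these, in electronic energy in the gas phase, the change from B3LYP-D3(BJ)/def2-SVP to B3LYP/6-31G(d)//B3LYP-D3(BJ)/def2-SVP raises the barrier, counted from the separated molecules, by 5.7 kcal/mol. What of the second? Here, in electronic energy in the gas phase, the change from B3LYP-D3(BJ)/def2-SVP to PBE0-D3(BJ)/def2-SVP//B3LYP-D3(BJ)/def2-SVP moves the barrier, counted from the separated molecules, by 0.3 kcal/mol: the two values count as about the same. The third needs the same check, and in electronic energy in the gas phase, the change from B3LYP-D3(BJ)/def2-SVP to M06-2X/6-311+G(d,p)//B3LYP-D3(BJ)/def2-SVP raises the barrier, counted from the separated molecules, by 6.9 kcal/mol. For the fourth, in electronic energy in the gas phase, the change from B3LYP-D3(BJ)/def2-SVP to ωB97X-D/6-311+G(d,p)//B3LYP-D3(BJ)/def2-SVP raises the barrier, counted from the separated molecules, by 6.2 kcal/mol.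

A difference still leaves the height itself unknown, so what are the barriers? The reference value is a barrier of 10.9 kcal/mol at B3LYP-D3(BJ)/def2-SVP in the gas phase, in electronic energy, above the separated molecules. The first single point gives a barrier of 16.6 kcal/mol at B3LYP/6-31G(d)//B3LYP-D3(BJ)/def2-SVP in the gas phase, in electronic energy, above the separated molecules. The second gives a barrier of 11.2 kcal/mol at PBE0-D3(BJ)/def2-SVP//B3LYP-D3(BJ)/def2-SVP in the gas phase, in electronic energy, above the separated molecules. Then comes a barrier of 17.8 kcal/mol at M06-2X/6-311+G(d,p)//B3LYP-D3(BJ)/def2-SVP in the gas phase, in electronic energy, above the separated molecules, and the list closes with a barrier of 17.1 kcal/mol at ωB97X-D/6-311+G(d,p)//B3LYP-D3(BJ)/def2-SVP in the gas phase, in electronic energy, above the separated molecules.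

One more thing has to be known: what lies between the two ends of the step? The calculation has a -73.8 kcal/mol reaction energy at B3LYP-D3(BJ)/def2-SVP in the gas phase, in electronic energy, between the separate, relaxed molecules of the two sides. Next stands a -68.4 kcal/mol reaction energy at B3LYP/6-31G(d)//B3LYP-D3(BJ)/def2-SVP in the gas phase, in electronic energy, between the separate, relaxed molecules of the two sides. The following entry is a -82.6 kcal/mol reaction energy at PBE0-D3(BJ)/def2-SVP//B3LYP-D3(BJ)/def2-SVP in the gas phase, in electronic energy, between the separate, relaxed molecules of the two sides. Then comes a -72.5 kcal/mol reaction energy at M06-2X/6-311+G(d,p)//B3LYP-D3(BJ)/def2-SVP in the gas phase, in electronic energy, between the separate, relaxed molecules of the two sides, and the account closes with a -75.1 kcal/mol reaction energy at ωB97X-D/6-311+G(d,p)//B3LYP-D3(BJ)/def2-SVP in the gas phase, in electronic energy, between the separate, relaxed molecules of the two sides.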